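`C/[N:2]=[NH+:5]\[CH-:4]O.C[CH2:1]C`

The bonds at issue are C4-C1, N2-H1 and C1-H1, in the reaction `C/[N:2]=[NH+:5]\[CH-:4]O.C[CH2:1]C>>C[NH:2][NH:5][CH:4](O)[CH:1](C)C`. A class here gathers steps in which the same bonds change; in this step a carbon-carbon bond forms, a hydrogen-nitrogen bond forms, a carbon-hydrogen bond breaks and a nitrogen-nitrogen double bond becomes a single bond; its fellow members are steps that start from two molecules, from a public data set, recomputed here. The class takes in which changing bonds share an atom and leaves out all else in a structure; in size the members go up to 9 non-hydrogen atoms.

One reactant is an open chain with formal charges on neighbouring atoms. A methyl group stands on N2, which is double-bonded to N5. N5 carries one hydrogen and the formal positive charge, and a single bond joins it to C4. C4 carries the formal negative charge, one hydrogen and a hydroxyl group. The other reactant is propane, and its reacting atom is the central carbon C1, which carries two methyl groups, H1 and one other hydrogen. The carbon end of the chain, C4, is where C4-C1 forms, and the nitrogen end, N2, receives H1: C1-H1 breaks and N2-H1 forms. N5-N2 drops to a single bond. At the saddle point the reacting atoms form a ring of five atoms: C4, N5, N2, H1 and C1. The product is an uncharged open chain whose new bonds give C4 an isopropyl group beside its hydroxyl group and give N2 a hydrogen beside its methyl group.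

On geometries from B3LYP-D3(BJ)/def2-SVP throughout: electronic energies in the gas phase, with barriers from the separated molecules. From M06-2X/def2-TZVP to ωB97M-V/def2-TZVP this step's barrier goes from 38.3 kcal/mol to 37.4 kcal/mol: by -0.9 kcal/mol. Over 44 steps of the class, computed alike, that change has a median of -0.9 kcal/mol; its middle eight tenths run from -1.4 kcal/mol to -0.1 kcal/mol: this step lies inside that span. The rule to carry over to a next step of this class computed alike: barrier at M06-2X/def2-TZVP plus the class's median gives the barrier at ωB97M-V/def2-TZVP, within 0.8 kcal/mol for eight of ten or more of the steps counted. This step's own barriers, 38.3 kcal/mol at M06-2X/def2-TZVP and 37.4 kcal/mol at ωB97M-V/def2-TZVP, differ by 0.9 kcal/mol; the class's median added gives a sum of 37.4 kcal/mol, 0.0 kcal/mol away: within the allowance. This step belongs to the 44 steps counted.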